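The thiazolyl ring holds its place on the metal. The phosphine holds its place too. The glycol ring stays on boron. I put the whole step down: `[Pd+:2](<-[P:5](C)(c1ccccc1)C)(<-[OH:1][B-:4]1([c:6]2ccc(F)cc2)OCCO1)[c:3]1sc(NC(=O)NS(=O)(=O)c2sc(-c3cnc(cc3C)OC)c(C)c2)nc1>>[Pd:2](<-[P:5](C)(c1ccccc1)C)([c:3]1cnc(s1)NC(=O)NS(c1cc(C)c(s1)-c1c(C)cc(OC)nc1)(=O)=O)([c:6]1ccc(F)cc1)<-[OH:1][B:4]1OCCO1`

What happens here is an aryl transfer from boron to palladium (a transmetalation). On Pd2 I read C3, P5 and O1. The phosphine is dimethylphenylphosphine, bound through P5. Both energies and geometries were computed with the neural network potential OrbMol v2. On B4 I read O1, C6 and the two oxygens of the glycol ring. C6 already touches Pd2 at the start, though the drawing shows no bond between the two. C6 leaves B4 for Pd2.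

The forecaster saw a cationic, T-shaped palladium held by C3 and P5, with O1 filling the site opposite C3 and C6 leaning into the open site opposite P5, and judged the ring of palladium, oxygen, boron and carbon preorganised, needing little reorganisation. The electron-rich tetrahedral boron seemed ready to release its aryl group and the electrophilic metal ready to accept it, while the glycol oxygens could stabilise the emerging neutral boron by donation and the para fluorine had only a mild effect. The main cost, in this view, was placing the aryl opposite the strongly donating phosphine and straining the small ring, which pointed to a modest barrier. The saddle point was pictured as early to central, with C6 almost bonded to palladium, a little longer than a finished bond, and with the bond from C6 to boron only partly stretched. The end form gained a strong metal to aryl bond and a neutral planar boron ester, with O1 left as a weak donor. Formal charge separation vanished, but the internal ion-pair attraction of the start was lost, and the forecaster settled on moderate exothermicity.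

The potential was built to copy ωB97M-V/def2-TZVPD. I read the energies first. Barriers count from the starting form, as gas-phase electronic energy. I find a 10.5 kcal/mol barrier. The path began from a single initial conformer. For the barrier the forecast came to 10.0 kcal/mol, 0.5 kcal/mol too low. The second minimum sits 2.3 kcal/mol below the first. The guess of -11.0 kcal/mol for end minus start was 8.7 kcal/mol too low. That leaves 12.8 kcal/mol for the reverse step.

Now I go through the bonds. Pd2-C6 runs from 2.33 Å before the step to 2.14 Å at the transition state and to 2.04 Å after the step. On the forming bond at the transition state the forecaster named 2.21 Å, which is 0.07 Å too long. Before the step C6-B4 is 1.64 Å, at the saddle point 2.00 Å. For the breaking bond at the transition state the forecast stood at 1.90 Å, 0.10 Å too short. Before the step B4-O1 is 1.56 Å, at the saddle point 1.46 Å, after the step 1.39 Å. My eye moves to the metal. Pd2-O1 is 2.10 Å before the step and 2.14 Å at the transition state. Before the step Pd2-C3 is 1.98 Å, at the transition state 1.97 Å, after the step 1.97 Å. Before the step Pd2-P5 is 2.23 Å, at the transition state 2.29 Å, after the step 2.36 Å. Before the step the angle C3-Pd2-C6 is 108°, at the saddle point 93°, after the step 88°. At the transition state the four atoms on Pd2 pair off, C6 across from P5 and O1 across from C3. I stop there. This is one step of the cycle, from a complex treated as formed.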